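Where along its path does the saddle point of the step `C[C:5]1=[C:4](C=O)[C@H:7]2[C:11](C(F)(F)F)=[CH:6][C@@H:1]1[C:9](=O)[O:8]2>>O=[C:9]=[O:8].C[c:5]1[cH:1][cH:6][c:11](C(F)(F)F)[cH:7][c:4]1C=O` lie, and how does this step stand within its class?

C1-C9 and C7-O8 are the two bonds that have to break, and none has to form. The reactant `CC1=C(C=O)[C@@H]2OC(=O)[C@H]1C=C2C(F)(F)F` is a bridged lactone, and the products are carbon dioxide, `O=C=O`, and a substituted benzaldehyde, `Cc1ccc(C(F)(F)F)cc1C=O`. The step drawn here, read from left to right, is a retro-Diels-Alder loss of carbon dioxide from the bicyclic adduct of a 2-pyrone and an alkyne.

In the reactant, C1 and C7 are the two bridgeheads, and each carries one hydrogen. Three bridges of two atoms run between them. The first consists of C5 and C4, drawn with a double bond between them. The second consists of C6 and C11, also drawn with a double bond between them. The third is the lactone link of C9 and O8, where C9 also carries the carbonyl oxygen. C1 is bonded to C5, C6 and C9, and C7 is bonded to C4, C11 and O8.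

The groups stand next to the breaking bonds as follows. C5, beside C1, bears a methyl group, and C6, also beside C1, bears a hydrogen. C4, beside C7, bears a formyl group, and C11, also beside C7, bears a trifluoromethyl group.

With C1-C9 and C7-O8 broken, C9 and O8 leave with the carbonyl oxygen as carbon dioxide, and O8-C9 rises to a double bond. C1 and C7 stay in the carbocycle, which runs C1, C5, C4, C7, C11, C6, and each keeps its hydrogen. In the product this ring is a benzene ring. C1-C5, C7-C4, C11-C7 and C1-C6 gain double-bond character, and C5-C4 and C6-C11, drawn double in the reactant, end as bonds of the benzene ring. Each substituent keeps its carbon: the methyl group on C5, the formyl group on C4, the trifluoromethyl group on C11. In the benzaldehyde, C7 stands between the ring atoms that bear the formyl and trifluoromethyl groups, C1 stands between C5 and C6, and C6 stands between C1 and C11.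

A bond's progress is the share made of its change in Wiberg bond order from end to end of the path; the energies, electronic, in the gas phase, at B3LYP-D3(BJ)/def2-SVP, count from the minimum at the reactant end of the path. The barrier comes to 15.2 kcal/mol, the reaction energy to -50.0 kcal/mol. The saddle point has C1-C9 at 1.79 Å (bond order 0.60) and C7-O8 at 1.90 Å (bond order 0.46). There the two breaking bonds have come 41% of their way on the mean; in its class, 372 steps computed alike, the median is 39% and eight of ten lie between 36% and 41%: this step lies at the upper edge of that span, within a point of its end. Halved at the median of their reaction energies, -53.4 kcal/mol, these steps show a median of 39% at the saddle points of the more downhill half and of 39% in the other half: within a point of each other: in this class the two halves do not part; this step is of the less downhill half. Its class beside two others computed alike, in the order of their median reaction energies; each gives that median and the median of how far the bonds have come at the saddle points: this step's own class, 372 steps: -53.4 kcal/mol, 39%; 198 steps of the kind a transfer of two hydrogens from formic acid to a carbonyl group, drawn as one step: -17.6 kcal/mol, 42%; 171 steps of the kind a 1,3-shift of a silyl group from carbon to oxygen: -7.8 kcal/mol, 54%. Of every 100 steps of this step's class 0 have the bond in C1-C9's place further along at the saddle point, 83 the one in C7-O8's place, and in 17 the two are level or no call can be made; in this step C7-O8 is the further along. On a next step of this step's class allow for 3 points to either side of the class's median: eight of ten or more of its steps lie within that.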